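`C[N:5]([CH:9]=[O:7])[Si:4](C)(C)C`

Notes for later, straight from the drawing: N5 in `C[N:5]([CH:9]=[O:7])[Si:4](C)(C)C` carries three groups, namely a methyl group, a trimethylsilyl group through Si4, and a formyl group, whose carbon C9 is double-bonded to O7; the other side of the step is `C/[N:5]=[CH:9]/[O:7][Si:4](C)(C)C`. The step drawn here, read from left to right, is a 1,3-shift of a silyl group from nitrogen to oxygen.

The left molecule is a formamide with silicon on its nitrogen, and C9 there has three neighbours: one hydrogen, N5 and O7. The right molecule is a silyl imidate. Its C9 has the same three neighbours, and O7 now bridges C9 and Si4. Si4 is bonded to three methyl carbons on each side, and its fourth bond is the one that changes partner. Si4-O7 forms, a new bond on the product side, and Si4-N5 breaks. N5-C9 rises to a double bond. C9-O7 drops to a single bond. In the right molecule N5 has two neighbours, the methyl carbon and C9.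

The comparison is of electronic energies in the gas phase; by reaction energy is meant the difference between the reactant and the product, each at its lowest located minimum; the geometries come from B3LYP-D3(BJ)/def2-SVP and stay the same at both levels. The reaction energy of this step is 4.0 kcal/mol at B3LYP-D3(BJ)/def2-SVP, 2.2 kcal/mol at B3LYP-D3(BJ)/def2-TZVP, a shift of -1.8 kcal/mol. Over 198 counted steps of this class, the median shift is -1.7 kcal/mol and eight of ten fall between -2.3 kcal/mol and -1.5 kcal/mol; this step is among those counted and lies inside that span. For a further step in this class, take 1.7 kcal/mol off its reaction energy at B3LYP-D3(BJ)/def2-SVP to estimate the one at B3LYP-D3(BJ)/def2-TZVP, usually to within 0.6 kcal/mol (how far the span above reaches from its median); such a margin covers the move from one level to the other and says nothing of the error left at the second. Applied to this step, the rule turns 4.0 kcal/mol into 2.3 kcal/mol (less 1.7 kcal/mol); at B3LYP-D3(BJ)/def2-TZVP the calculation gives 2.2 kcal/mol, a gap of 0.1 kcal/mol, inside the margin.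

How often such an estimate holds was counted on some computed cases of the class; for further cases it may hold less often.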